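In the reaction as drawn, `C[c:5]1[n:4][n:3][cH:9][n:2][n:7]1.COC[C:1]#[C:11]C>>COC[C:1]1=[C:11](C)[C@H:9]2[N:3]=[N:4][C@:5]1(C)[N:7]=[N:2]2`, a methyl group sits on C5 and a hydrogen on C9 of the azine ring, while a methoxymethyl group sits on C1 and a methyl group on C11 of the alkyne. As drawn, from left to right, this step is a Diels-Alder reaction of an azine with an alkyne. The azine is a tetrazine, a six-membered ring of four nitrogen atoms and two carbon atoms. The alkyne is an open-chain ether with an internal triple bond, C1-C11. Two molecules stand on the left and one on the right. Two bonds form, C5-C1 and C9-C11, which joins the methyl-bearing ring carbon to the alkyne carbon with the methoxymethyl group. No bond is drawn as broken. The triple bond C1-C11 drops to a double bond. In the former ring, C5-N7, C5-N4, N2-C9 and N3-C9 each drop to a single bond, and N7-N2 and N4-N3 each rise to a double bond. The product is a bridged bicyclic molecule built of six-membered rings. C5 and C9 are its bridgehead atoms, linked through the bridges C1-C11, N4-N3 and N7-N2. Throughout this class two molecules become one; both reaction energies are differences between the separate, relaxed molecules of the two sides, product side less reactant side; everything here is at B3LYP-D3(BJ)/def2-SVP in the gas phase, the geometries and harmonic frequencies too. This step's reaction energy: -40.5 kcal/mol in electronic energy, -36.7 kcal/mol with zero-point energy; the correction is +3.8 kcal/mol. The correction is a change in zero-point energy, the energy that every vibration keeps even at absolute zero: where two molecules join, part of their translation and rotation turns into new vibrations, which add to the product side's zero-point energy. Leaving the class aside and counting all 30,156 computed steps in which two molecules become one, none larger than 28 non-hydrogen atoms, the middle one of the corrections is +4.5 kcal/mol; four in five stay between +3.4 kcal/mol and +5.6 kcal/mol; for a similar step of a class not counted here the rule by the count of molecules says: add 4.5 kcal/mol to its electronic reaction energy; margin 1.1 kcal/mol. That count is mostly of cycloadditions, though, and a whole class of any kind can lie outside its margin. Taken by itself, this class has 182 counted steps with a median correction of +3.5 kcal/mol, and +3.0 kcal/mol to +3.9 kcal/mol holds four in five; this step's own correction lies inside that range. Knowing the class sharpens the estimate: add 3.5 kcal/mol to the electronic reaction energy of a further step to reach the one with zero-point energy, margin 0.5 kcal/mol (how far that range reaches from its median: at least four in five of the counted steps stay within that margin); both margins are on the correction between the two kinds of energy, neither on the level's own error. Worked on this step, the rule by the count of molecules gives -36.0 kcal/mol; the calculation has -36.7 kcal/mol; the two lie 0.7 kcal/mol apart, inside the count's margin of 1.1 kcal/mol. By the class's median, -40.5 kcal/mol plus 3.5 kcal/mol, the estimate for this step is -37.0 kcal/mol: a gap of 0.3 kcal/mol to the computed -36.7 kcal/mol, inside the class's margin of 0.5 kcal/mol; the nearer estimate is the class's.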